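The ring of reacting atoms at the transition state of `COC(=O)[CH:9]=[N+:1]=[N-:2].COB(OC)[C:6]#[CH:8]>>COB(OC)[C:6]1=[CH:8][C@@H:9](C(=O)OC)[N:1]=[N:2]1` has five members: C9, N1 and N2 from the diazo ester, C6 and C8 from the alkyne. The diazo partner contributes a chain of three atoms. C9 carries one hydrogen and the methyl ester group and is drawn with a double bond to N1; N1 bears a formal positive charge and is drawn with a double bond to the terminal atom N2, which bears a formal negative charge. The alkyne partner contributes two atoms. C6 carries a boron atom with two methoxy groups, C8 carries one hydrogen, and a triple bond joins C6 and C8. The two ends of the three-atom chain meet the two alkyne carbons: C9 joins C8, and N2 joins C6. C9-C8 is a new bond between two carbons, and N2-C6 is a new bond between nitrogen and the carbon that holds boron. In the drawn product, C6, C8, C9, N1 and N2 make up a five-membered ring. C6 has a double bond to C8, a single bond to N2 and its bond to boron. C9 carries four single bonds, to C8, to N1, to its hydrogen and to the ester carbon, and it is the stereocentre of the product. N1 and N2 are joined by a double bond within the ring, and the drawn product carries formal charges on neither atom. The ester group stays on C9, the methoxy groups stay on boron, and each hydrogen stays on its carbon, so the product holds every atom of both partners. Energies are electronic, at B3LYP-D3(BJ)/def2-SVP; the barrier is counted from the complex of the two partners; each number in a solvent rests on single points at the gas-phase geometries and is set against the gas phase; 0.5 kcal/mol or less counts as about the same. The calculation gives this cycloaddition a barrier of 19.4 kcal/mol in the gas phase. For acetonitrile, the conductor-like model raises the barrier by 0.1 kcal/mol; SMD lowers it by 0.2 kcal/mol: both count as about the same as in the gas phase. For toluene, the conductor-like model raises the barrier by 0.1 kcal/mol; SMD lowers it by 0.2 kcal/mol: both count as about the same as in the gas phase. In the conductor-like model the barrier comes out about the same in acetonitrile and in toluene: 0.0 kcal/mol apart. Charges are IAO charges. The labelled atoms are C9 with its ester group, the diazo nitrogens N1 and N2, and the alkyne carbons C6 and C8; at them C9-C8 and N2-C6 form, C9-N1 drops to a single bond and C8-C6 drops to a double bond. The labelled atoms bear 0.24 e less charge, whatever its sign, at the transition state than at the reactant end of the path. Take 100 steps computed alike whose labelled atoms bear over 0.10 e less charge, signs aside, at the transition state: acetonitrile in the conductor-like model lowers the barrier in 31 of them, leaves it about the same in 37 and raises it in 32; this step is among the 37 with about the same barrier; in SMD acetonitrile leaves this step's barrier about the same.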